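`[H]/N=[CH:6]\[CH3:4].C[CH:7]=[CH2:8]`

H6-C7 and H4-C8 have to form, and C6-H6 and C4-H4 have to break, in the reaction `[H]/N=[CH:6]\[CH3:4].C[CH:7]=[CH2:8]>>N=[C:6]=[CH2:4].C[CH2:7][CH3:8]`. The class of this step gathers steps that start from two molecules, drawn from a public data set and recomputed at one level, in each of which, as here, two carbon-hydrogen bonds form, two carbon-hydrogen bonds break, a carbon-carbon single bond becomes a double bond and a carbon-carbon double bond becomes a single bond. The class takes in which changing bonds share an atom and leaves out all else in a structure; in size the members go up to 10 non-hydrogen atoms. One molecule, `[H]/N=[CH:6]\[CH3:4]`, is the imine of acetaldehyde: C6 bears H6, a double bond to a nitrogen that carries one hydrogen, and a single bond to the methyl carbon C4, and H4 is one of the three hydrogens on C4. The other molecule, `C[CH:7]=[CH2:8]`, is propene: C7 bears one hydrogen and a methyl group and is double-bonded to C8, a methylene end. C6-H6 breaks and H6-C7 forms, which hands H6 from the imine carbon to the substituted carbon of the alkene. C4-H4 breaks and H4-C8 forms, which hands H4 from the methyl carbon to the methylene end. C4-C6 rises to a double bond and C7-C8 drops to a single bond. At the saddle point the reacting atoms H6, C7, C8, H4, C4 and C6 form a ring of six atoms. New in the ketenimine `[CH2:4]=[C:6]=N` is the second double bond at C6, which now bears no hydrogen, with C4 as its methylene end; in propane, `C[CH2:7][CH3:8]`, C7 now bears the former H6 and C8 is a methyl carbon that bears the former H4. In this class two molecules meet at the saddle point; level, geometries and harmonic frequencies: B3LYP-D3(BJ)/def2-SVP; ideal gases, 298.15 K, 1 atm each; barriers count from the separated molecules. A free energy of activation holds more than the electronic barrier: the changes in zero-point energy and thermal enthalpy, and the entropy change times minus the temperature. This step's barrier is 53.2 kcal/mol in electronic energy and 61.2 kcal/mol in free energy: a correction of +8.0 kcal/mol. By itself the entropy term is +12.5 kcal/mol: two molecules that moved freely are one unit at the saddle point, and that motion is now vibration. +8.1 kcal/mol is the median correction over 74 of the class's steps, and +7.2 kcal/mol to +9.0 kcal/mol holds four in five of them; the step told here lies inside that range. A margin of 0.9 kcal/mol around the electronic barrier plus 8.1 kcal/mol took in at least four in five of these steps: keep it for a further step. For this step the sum is 61.3 kcal/mol, the computed barrier 61.2 kcal/mol: a gap of 0.1 kcal/mol, inside the margin. This step's electronic barrier is better taken from ωB97M-V/def2-TZVP, which on the same geometries gives 62.5 kcal/mol.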